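`CN(C)C(=O)[C:4]1=[CH:2][C@@H:3](C)[O:1]1>>CN(C)C(=O)[C:4](/[CH:2]=[CH:3]/C)=[O:1]`

`C[C@H:3]1[CH:2]=[C:4](c2c(F)c(F)c(F)c(F)c2F)[O:1]1>>C/[CH:3]=[CH:2]/[C:4](c1c(F)c(F)c(F)c(F)c1F)=[O:1]`

The two reactions drawn here belong to one class: read from left to right, each is a four-electron ring opening of a 2H-oxete.

The single change between the two structures is the group on C4. The dimethylcarbamoyl member carries a dimethylcarbamoyl group there, joined through its carbonyl carbon; the pentafluorophenyl member carries a pentafluorophenyl ring, joined through a ring carbon. Each reactant is a four-membered ring of one oxygen and three carbons, with one carbon-carbon double bond in the ring. Within that ring, O1 is bonded to C3 and C4, C2 is doubly bonded to C4, and C3 bears a methyl group and one hydrogen. In both reactions one bond breaks, O1-C3, and none forms. O1-C4 rises to a double bond. C2-C3 rises to a double bond. C4-C2 drops to a single bond. The changed group therefore stands on an atom that gains and loses double-bond partners while keeping both of its ring neighbours; C4 is itself neither end of the breaking bond, and is attached to O1, which is one end of it. Each product is an open chain in which C4 is a ketone carbon, still bearing the changed group, and the double bond between C2 and C3 is drawn trans, with the methyl group on C3. The product of the dimethylcarbamoyl member has its ketone carbon joined directly to the amide carbonyl carbon; that of the pentafluorophenyl member has it joined directly to the fluorinated ring.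

At 1.0 kcal/mol or less a gap counts as too close to call; each structure is the one optimised at B3LYP-D3(BJ)/def2-SVP, whatever the level of its energy; every barrier below is an electronic energy in the gas phase; a barrier means, for both members, the height above the reactant at its lowest located minimum.

At B3LYP-D3(BJ)/def2-SVP, the dimethylcarbamoyl member has a barrier of 22.4 kcal/mol and the pentafluorophenyl member one of 23.5 kcal/mol; between the two lies a gap of 1.1 kcal/mol, the dimethylcarbamoyl member being the lower.

The barriers at ωB97M-V/def2-TZVP are 25.3 kcal/mol for the dimethylcarbamoyl member and 26.1 kcal/mol for the pentafluorophenyl member; at 0.8 kcal/mol apart the two are too close to call.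

Set against B3LYP-D3(BJ)/def2-SVP, ωB97M-V/def2-TZVP moves the dimethylcarbamoyl member's barrier by +2.9 kcal/mol and the pentafluorophenyl member's by +2.6 kcal/mol; the gap between the two, counted as the pentafluorophenyl member's barrier less the dimethylcarbamoyl member's, changes from +1.1 kcal/mol to +0.8 kcal/mol, by 0.3 kcal/mol.

With 367 pairs of 263 reactions of this class counted, a barrier's move has a median size of 3.5 kcal/mol, a gap's move one of 0.3 kcal/mol, and eight of ten gaps move by no more than 1.5 kcal/mol; 295 of the pairs have a gap that is called at B3LYP-D3(BJ)/def2-SVP: at ωB97M-V/def2-TZVP the order is kept in 278 of these, turned round in none and too close to call in 17; the count takes in this pair too.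

Turning to a further pair of the class, the gap at ωB97M-V/def2-TZVP is usually found within 1.5 kcal/mol of the gap at B3LYP-D3(BJ)/def2-SVP; against a gap's 0.3 kcal/mol, a barrier's own median move is 3.5 kcal/mol: twice as much or more; these numbers leave aside how near either level comes to the truth.

This pair's gap moves by 0.3 kcal/mol, within the allowance of 1.5 kcal/mol; and the order that is called at B3LYP-D3(BJ)/def2-SVP cannot be called at ωB97M-V/def2-TZVP.

How often such an estimate holds was counted on some computed cases of the class; for further cases it may hold less often.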